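The forecaster could see the two drawn reactants, the drawn product, the list of bonds that change, and the level and medium at which the answer would be given. It could see no energy, no length and no bond order from the calculation. The reaction as drawn is `C=[C:9]=[N+:1]=[CH-:5].[H][H]>>C=[CH:9][N:1]=[CH2:5]`, and partner A is `[CH-:5]=[N+:1]=[C:9]=C`, which bears N1, C5 and C9, and partner B is `[H][H]`, which bears Ha and Hb. In partner A the nitrogen N1 carries a formal positive charge and stands between C5, which carries the formal negative charge, and C9, which is also doubly bonded to a terminal methylene group. In the step C5-Hb forms, C9-Ha forms and Ha-Hb breaks. The five atoms C5, N1, C9, Ha and Hb make up the ring of reacting atoms at the transition state.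

From these structures the forecaster reasoned that partner A would be a high-energy species with two oppositely polarized ends. It reasoned that C5 should take up the proton-like hydrogen Hb, and that C9 should take up the hydride-like hydrogen Ha. The forecaster reasoned that the product would be free of the cumulated bonds and of the separation of charge, so that the step should release much energy. A transition state close to the reactants was therefore expected, with the Ha-Hb distance expected to be stretched only somewhat and the new bonds to carbon expected to be still long. The forecaster thought that the transfer to C9 would trail the transfer to C5, so that C9-Ha should be rather long at the saddle point. On the barrier, the forecaster argued that the reactive ends of partner A should keep it below that of hydrogen addition to an ordinary alkene or imine. It reasoned further that polarizing and partly cleaving partner B should still cost energy, and its guessed barrier was set accordingly.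

Geometry is the natural starting point for the calculated side. The calculation locates a saddle point with lengths of 1.87 Å for C5-Hb and 1.86 Å for C9-Ha and 0.86 Å for Ha-Hb at the transition state. For reference, the calculation gives Ha-Hb at 0.76 Å at the reactant end of the path, and it gives C9-Ha at 1.10 Å at the product end of the path. How far the bonds have changed is a question of bond orders; bond orders are Wiberg bond orders in the IAO basis and charges are IAO charges, at B3LYP-D3(BJ)/def2-SVP. In these terms the calculation finds that on average the three forming and breaking bonds stand at 22% of their change in bond order at the transition state, and that at the transition state, C5-Hb, C9-Ha and Ha-Hb are about equally far along. As to the course of the reaction, the path has a single stage.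

The height of the saddle point needs a convention: unless something else is named, an energy here is an electronic energy at ωB97M-V/def2-TZVP on geometries from B3LYP-D3(BJ)/def2-SVP in the gas phase, and a barrier is counted from the separated molecules. The calculation gives a barrier of 9.5 kcal/mol in electronic energy above the separated molecules at ωB97M-V/def2-TZVP//B3LYP-D3(BJ)/def2-SVP in the gas phase. The choice of functional leaves its mark on this quantity: the same saddle point gives a barrier in electronic energy above the separated molecules in the gas phase of 7.2 kcal/mol at B3LYP-D3(BJ)/def2-SVP, 12.0 kcal/mol at M06-2X/def2-TZVP and 9.5 kcal/mol at ωB97M-V/def2-TZVP. A split of the barrier into contributions of the partners is available at the level of the geometry, where the 15.2 kcal/mol of electronic energy to distort partner A, the 3.1 kcal/mol of electronic energy to distort partner B and the electronic interaction energy of -11.1 kcal/mol between them add up to the barrier of 7.2 kcal/mol in electronic energy above the separated molecules at B3LYP-D3(BJ)/def2-SVP in the gas phase.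

The verdicts can now be taken item by item. On the barrier, the blind forecast of 22.0 kcal/mol for the barrier in electronic energy above the separated molecules at ωB97M-V/def2-TZVP//B3LYP-D3(BJ)/def2-SVP in the gas phase came out 12.5 kcal/mol too high. On the bond that breaks, the blind forecast of 0.95 Å for Ha-Hb at the transition state came out 0.09 Å too long, which counts as a hit. On the bond to the cumulated carbon, the forecast of 1.55 Å for C9-Ha came out 0.31 Å too short. On the place of the saddle point along the path, the blind forecast that the transition state would be early holds: the transition state is early.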